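Start at the reactant end of the path, where no bond has begun to change yet, and read the structures: `COC(=O)C[N+:6](=[CH2:8])[O-:4].O=C1OC[CH:1]=[CH:2]1>>COC(=O)C[N:6]1[CH2:8][C@H:1]2COC(=O)[C@H:2]2[O:4]1`. As drawn, from left to right, this step is a 1,3-dipolar cycloaddition of a nitrone to an alkene.

One partner is the nitrone, `[CH2:8]=[N+:6]([O-:4])CC(=O)OC`. Its reacting core is three atoms in a row: C8, N6, O4. C8 is a methylene end, carrying two hydrogens and joined to N6 by a double bond. N6 carries the formal plus charge, and O4, bonded to N6 alone, carries the formal minus charge. The other substituent on N6 is a methylene carbon bearing a methyl ester group, and the ester carbonyl carbon stands two bonds from N6. None of the bonds in that side chain changes.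

The other partner is `O=C1[CH:2]=[CH:1]CO1`, a lactone ring of five atoms with one carbon-carbon double bond, C1-C2. Going round the ring: the carbonyl carbon, the ring oxygen, a ring methylene, C1, C2, and back to the carbonyl carbon. C2 is bonded directly to the carbonyl carbon. C1 is bonded to the ring methylene, whose other neighbour is the ring oxygen. C1 and C2 each bear one hydrogen and no other substituent.

Now what has to happen, reading from left to right. Two bonds form. C8-C1 is a new bond, joining the methylene end of the nitrone to the ring carbon next to the ring methylene. O4-C2 is a new bond, joining the nitrone oxygen to the ring carbon next to the carbonyl. C8-N6 drops to a single bond, and C1-C2 drops to a single bond. N6-O4 is drawn as a single bond on both sides of the arrow. The formal charges on N6 and O4 are gone in the product, `COC(=O)C[N:6]1[CH2:8][C@H:1]2COC(=O)[C@H:2]2[O:4]1`. There a new ring runs through N6, C8, C1, C2 and O4, and it shares C1-C2 with the lactone ring. The side chain on N6 comes through unchanged. C1 and C2 are drawn as stereocentres, each with its one hydrogen, and C8 is now a ring methylene.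

At the saddle point the reacting atoms form a ring of five atoms, and the shape is exo. The path runs from the saddle point down to both ends, and the question for these notes is how far along it the changing bonds stand at the saddle point.

How far a bond has come means the share that it has made of its change in Wiberg bond order between the path's two ends; energies are electronic, at B3LYP-D3(BJ)/def2-SVP, in the gas phase, counted from the complex of the two partners. 16.2 kcal/mol is the barrier, -15.9 kcal/mol the reaction energy. At the saddle point C8-C1 measures 2.09 Å (bond order 0.45) and O4-C2 measures 2.17 Å (bond order 0.32). 40%: so far, on the mean, the two forming bonds have come at the saddle point; over 415 steps of the class, computed alike, the median is 39%, and the middle eight tenths run from 30% to 42%: this step lies inside that span. Of these steps the half with a reaction energy of -20.9 kcal/mol or under has its saddle points at a median of 37%, the other half at 41%: in this class the bonds have come less far at the saddle points of the more downhill steps; this step is of the less downhill half. Three classes computed alike, in the order of their median reaction energies, each with that median and with the median of how far the bonds have come at its saddle points: 67 steps of the kind an allylboration of an aldehyde: -36.4 kcal/mol, 38%; this step's own class, 415 steps: -20.9 kcal/mol, 39%; 90 steps of the kind a retro-Diels-Alder loss of an alkyne from a 7-oxanorbornadiene to a furan: +11.2 kcal/mol, 60%. Eight of ten or more of the steps of this step's class keep within 9 points of its median; allow for as much on a next step of the class; less far the more downhill that next step is.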